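The ring of atoms in which the bonds change in `CC(C)(C)[CH:9]=[N+:4]=[N-:2].CS[CH:1]=[CH2:5]>>CS[C@@H:1]1[N:2]=[N:4][C@H:9](C(C)(C)C)[CH2:5]1` has five members at the transition state: C9, N4, N2, C1 and C5. Three of them come from the diazo compound `CC(C)(C)[CH:9]=[N+:4]=[N-:2]` and two from the alkene `[CH2:5]=[CH:1]SC`. In the diazo compound, C9 carries one hydrogen and a tert-butyl group and is drawn with a double bond to N4, which bears a formal positive charge. N4 is in turn drawn with a double bond to the terminal N2, which bears a formal negative charge. In the alkene, a double bond joins C1 and C5; C1 carries one hydrogen and the methylthio group, and C5 is the methylene end.

The two ends of the three-atom unit, C9 and N2, are the atoms that take up the alkene carbons. C9 meets the methylene end, and N2 meets the carbon that bears sulfur. Two bonds form in the same step: C9-C5 and N2-C1. C9-N4 drops to a single bond, and C5-C1 drops to a single bond. N4-N2 is drawn as a double bond on both sides of the arrow. No bond breaks as drawn and no hydrogen moves, and the methylthio group stays on C1 while the tert-butyl group stays on C9.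

The product `CS[C@H:1]1[CH2:5][C@@H:9](C(C)(C)C)[N:4]=[N:2]1` is a five-membered ring that runs C1, N2, N4, C9, C5 and back to C1. It carries no formal charge, and C5 is a methylene group between the two substituted ring carbons. C1 and C9 are stereocentres, each with the configuration as drawn.

How high is the barrier on the way to this product?

No structure was relaxed in a solvent: each number there rests on single points at the gas-phase geometries and is set against the gas phase; energies are electronic, at B3LYP-D3(BJ)/def2-SVP, the barrier counted from the complex of the two partners; 0.5 kcal/mol or less counts as about the same. For this step the calculation gives a barrier of 15.8 kcal/mol in the gas phase. In acetonitrile the conductor-like model lowers the barrier by 0.5 kcal/mol and SMD lowers it by 0.7 kcal/mol: the first counts as about the same as in the gas phase. In toluene the conductor-like model lowers the barrier by 0.2 kcal/mol and SMD lowers it by 0.4 kcal/mol: both count as about the same as in the gas phase. In the conductor-like model the barrier comes out about the same in acetonitrile and in toluene: 0.3 kcal/mol apart. By charge is meant the IAO charge. The labelled atoms are C9, N4 and N2 of the diazo compound as drawn and C1 and C5 of the alkene; at them C9-C5 and N2-C1 form, and C9-N4 and C5-C1 each drop to a single bond. Signs aside, the labelled atoms bear 0.26 e less charge at the transition state than at the reactant end of the path. In every 100 steps computed alike whose labelled atoms bear over 0.10 e less charge, signs aside, at the transition state, acetonitrile in the conductor-like model lowers the barrier in 31, raises it in 33 and leaves it about the same in 36: this step belongs to the 36 with about the same barrier; in SMD acetonitrile lowers this step's barrier.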